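`FC(F)(F)[C:5]#[C:1][CH2:2][B:3]1OCCO1.C1CC1[CH:9]=[O:7]`

The trifluoromethyl group sits on C5, one end of the C5-C1 triple bond. The other alkyne carbon, C1, carries the methylene carbon C2, and C2 bears B3, the boron of a five-membered ring closed through two oxygens. In the aldehyde partner, C9 carries the cyclopropyl group and is double-bonded to O7. The reaction as drawn is `FC(F)(F)[C:5]#[C:1][CH2:2][B:3]1OCCO1.C1CC1[CH:9]=[O:7]>>FC(F)(F)[C:5](=[C:1]=[CH2:2])[C@@H:9](C1CC1)[O:7][B:3]1OCCO1`. As drawn, from left to right, this step is a propargylboration of an aldehyde, in which the far end of the triple bond takes the carbonyl carbon over a ring of six. Two bonds form, C5-C9 and B3-O7, and C2-B3 breaks. In the drawn product O7-C9 drops to a single bond, C1-C2 rises to a double bond and C5-C1 is drawn double.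

The forecaster reasoned that the trifluoromethyl group would make C5 a poorer donor toward C9. It reasoned that the cyclopropyl group would make the aldehyde a little less electrophilic. The forecaster concluded that both groups would push the barrier upward. The forecaster argued that a carbon-boron bond and a carbon-oxygen pi bond would be exchanged for a strong boron-oxygen bond and a new carbon-carbon single bond. It judged that the boron-oxygen bond would decide the balance. The step should then be exothermic.

Barriers are counted from the complex of the two partners; unless something else is named they are given in electronic energy, in the gas phase, at ωB97M-V/def2-TZVP//B3LYP-D3(BJ)/def2-SVP. The calculation gives a barrier of 14.4 kcal/mol in electronic energy above the complex of the two partners at ωB97M-V/def2-TZVP//B3LYP-D3(BJ)/def2-SVP in the gas phase. The blind forecast of 21.0 kcal/mol for the barrier in electronic energy above the complex of the two partners at ωB97M-V/def2-TZVP//B3LYP-D3(BJ)/def2-SVP in the gas phase came out 6.6 kcal/mol too high.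

The same saddle point can be quoted in other kinds of energy. Zero-point energy comes next, with a barrier of 14.8 kcal/mol in electronic energy with zero-point energy above the complex of the two partners at ωB97M-V/def2-TZVP//B3LYP-D3(BJ)/def2-SVP in the gas phase. Enthalpy brings a barrier of 13.2 kcal/mol in enthalpy above the complex of the two partners at ωB97M-V/def2-TZVP//B3LYP-D3(BJ)/def2-SVP in the gas phase. The harmonic treatment then leads to a barrier of 18.4 kcal/mol in free energy (harmonic, 1 atm) above the complex of the two partners at ωB97M-V/def2-TZVP//B3LYP-D3(BJ)/def2-SVP in the gas phase. The standard state of a free energy names the reference for each species: for a dissolved species a concentration of a mole per litre, for a gas a pressure of an atmosphere. Changing that reference leaves a barrier of 18.4 kcal/mol in free energy (harmonic, 1 M) above the complex of the two partners at ωB97M-V/def2-TZVP//B3LYP-D3(BJ)/def2-SVP in the gas phase. The treatment of low modes yields a barrier of 16.9 kcal/mol in free energy (low modes after Grimme, 1 atm) above the complex of the two partners at ωB97M-V/def2-TZVP//B3LYP-D3(BJ)/def2-SVP in the gas phase. With the molar reference it yields a barrier of 16.9 kcal/mol in free energy (low modes after Grimme, 1 M) above the complex of the two partners at ωB97M-V/def2-TZVP//B3LYP-D3(BJ)/def2-SVP in the gas phase. At the level of the geometries, going from electronic energy to free energy (low modes after Grimme, 1 M) at B3LYP-D3(BJ)/def2-SVP in the gas phase raises the barrier, counted from the complex of the two partners, by 2.5 kcal/mol.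

The geometries can also stay fixed while the level of theory changes. On the geometries optimised at B3LYP-D3(BJ)/def2-SVP, the saddle point's and those of the minima on both sides, the barrier in electronic energy above the complex of the two partners in the gas phase comes to 12.2 kcal/mol at B3LYP-D3(BJ)/def2-SVP, 13.4 kcal/mol at M06-2X/6-311+G(d,p), 9.3 kcal/mol at PBE0-D3(BJ)/def2-TZVP, 17.1 kcal/mol at ωB97X-D/6-311+G(d,p) and 14.4 kcal/mol at ωB97M-V/def2-TZVP. Each of these can be set against the geometry's own level. Going from B3LYP-D3(BJ)/def2-SVP to M06-2X/6-311+G(d,p)//B3LYP-D3(BJ)/def2-SVP, in electronic energy in the gas phase, raises the barrier, counted from the complex of the two partners, by 1.2 kcal/mol. Going from B3LYP-D3(BJ)/def2-SVP to PBE0-D3(BJ)/def2-TZVP//B3LYP-D3(BJ)/def2-SVP, in electronic energy in the gas phase, lowers the barrier, counted from the complex of the two partners, by 2.9 kcal/mol. Going from B3LYP-D3(BJ)/def2-SVP to ωB97X-D/6-311+G(d,p)//B3LYP-D3(BJ)/def2-SVP, in electronic energy in the gas phase, raises the barrier, counted from the complex of the two partners, by 4.9 kcal/mol. Continuum solvent models come last: going from the gas phase to a conductor-like polarizable continuum model of toluene at B3LYP-D3(BJ)/def2-SVP, in electronic energy, moves the barrier, counted from the complex of the two partners, by 0.2 kcal/mol, which counts as about the same, and going from the gas phase to the SMD (solvation model based on density) continuum model of toluene at B3LYP-D3(BJ)/def2-SVP, in electronic energy, moves the barrier, counted from the complex of the two partners, by 0.5 kcal/mol, which counts as about the same. Going from the gas phase to a conductor-like polarizable continuum model of acetonitrile at B3LYP-D3(BJ)/def2-SVP, in electronic energy, moves the barrier, counted from the complex of the two partners, by 0.5 kcal/mol, which counts as about the same, and going from the gas phase to the SMD (solvation model based on density) continuum model of acetonitrile at B3LYP-D3(BJ)/def2-SVP, in electronic energy, moves the barrier, counted from the complex of the two partners, by 0.8 kcal/mol, which counts as about the same.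

The step leads on to the product. The path shows a reaction energy of -31.9 kcal/mol in electronic energy between the minima at the two ends of the path at ωB97M-V/def2-TZVP//B3LYP-D3(BJ)/def2-SVP in the gas phase. The geometry's own level has a reaction energy of -31.5 kcal/mol in electronic energy between the minima at the two ends of the path at B3LYP-D3(BJ)/def2-SVP in the gas phase. The blind forecast of -19.0 kcal/mol for the reaction energy in electronic energy between the minima at the two ends of the path at ωB97M-V/def2-TZVP//B3LYP-D3(BJ)/def2-SVP in the gas phase came out 12.9 kcal/mol too high.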